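Let us put the two alkenes on the board: `C[C:6](C)=[CH:10][N+](=O)[O-]` and `C[C:6](C)=[CH:10]Br`. Both carry two methyl groups on C6, and both have one hydrogen on C10. The third substituent is what we have changed: C10 bears a nitro group in one and a bromine atom in the other. That group stands directly on an atom that gains a bond. The partner in both cases is the same peroxyacid, `O=C(OO)c1ccc(Cl)cc1`.

Here is the nitro reaction with its reacting atoms labelled: `C[C:6](C)=[CH:10][N+](=O)[O-].Clc1ccc([C:1](=[O:3])[O:8][OH:7])cc1>>C[C:6]1(C)[C@H:10]([N+](=O)[O-])[O:7]1.Clc1ccc([C:1]([OH:3])=[O:8])cc1`. We read off the changes. C6-O7 and C10-O7 form, so O7 ends up bonded to both alkene carbons. H7-O3 forms, O7-H7 breaks and O7-O8 breaks. On the acid side, O8-C1 gains double-bond character and C1-O3 drops to a single bond; on the alkene side, C6-C10 drops to a single bond. The bromo reaction is drawn the same way, with bromine in place of the nitro group on C10.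

What would one expect from that change at C10? The forecaster reasoned that the peroxyacid would deliver its oxygen as an electrophile, so the barrier should follow the electron density of the double bond. The forecaster judged that bromine would deactivate that bond only modestly, since its lone pairs could give some density back. The forecaster argued that a nitro group would pull density strongly out of the double bond. The forecaster thought that the conjugation of the nitro group would be lost at C10 in the transition state, adding to the cost. The forecaster concluded that the bromo alkene should have the lower barrier, and that a clear gap should separate the two members.

What follows is electronic energy at ωB97M-V/def2-TZVP on geometries from B3LYP-D3(BJ)/def2-SVP in the gas phase, with each barrier counted from the separated molecules, wherever nothing else is named. The blind forecast that the bromo member would have the lower barrier holds: the barrier in electronic energy above the separated molecules at ωB97M-V/def2-TZVP//B3LYP-D3(BJ)/def2-SVP in the gas phase for the bromo member, 22.5 kcal/mol, is lower than that for the nitro member, 25.8 kcal/mol. On the size of the gap, the blind forecast of 4.0 kcal/mol for the gap by which the bromo member would lie below the other, both barriers taken in electronic energy above the separated molecules at ωB97M-V/def2-TZVP//B3LYP-D3(BJ)/def2-SVP in the gas phase, came out 0.7 kcal/mol too large, which counts as a hit. Stated as one difference, the barrier in electronic energy above the separated molecules at ωB97M-V/def2-TZVP//B3LYP-D3(BJ)/def2-SVP in the gas phase of the nitro member lies 3.3 kcal/mol above that of the bromo member.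

Next we look inside the two transition states, one bond at a time. Bond orders are Wiberg bond orders in the IAO basis, at B3LYP-D3(BJ)/def2-SVP. The transition state is early in both members. We begin at the atom that carries the changed group, with C10-O7: the share of its change in bond order that C10-O7 has made at the transition state of the nitro member, 36%, is larger than that at the transition state of the bromo member, 27%. Moving to C6-O7, O7-H7 and O7-O8, the two members are about the same in the share of its change in bond order that C6-O7 has made, the share of its change in bond order that O7-H7 has made and the share of its change in bond order that O7-O8 has made, all at the transition state. That leaves H7-O3, at the carbonyl oxygen O3: the share of its change in bond order that H7-O3 has made at the transition state of the bromo member, 14%, is smaller than that at the transition state of the nitro member, 25%.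

Inside each member, we can set O7-O8 beside O7-H7: at the transition state of the nitro member, O7-O8 is further along than O7-H7, and at the transition state of the bromo member, O7-H7 is less advanced than O7-O8. In the bromo member we also set C10-O7 beside O7-O8: at the transition state of the bromo member, C10-O7 is less advanced than O7-O8. Now the whole set of bonds: on average the several forming and breaking bonds stand at 32% of their change in bond order at the transition state of the nitro member, and on average the several forming and breaking bonds stand at 27% of their change in bond order at the transition state of the bromo member. How evenly do these bonds change? The synchronicity at the transition state of the nitro member, 0.81, is larger than that at the transition state of the bromo member, 0.73. Now the end of the step: the reaction energy in electronic energy between the separate, relaxed molecules of the two sides at ωB97M-V/def2-TZVP//B3LYP-D3(BJ)/def2-SVP in the gas phase for the bromo member, -53.2 kcal/mol, and that for the nitro member, -52.6 kcal/mol, are about the same.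

Does the share of change made by H7-O3 go along with the barrier here? In this pair the lower barrier in electronic energy above the separated molecules at ωB97M-V/def2-TZVP//B3LYP-D3(BJ)/def2-SVP in the gas phase goes with the smaller share of its change in bond order that H7-O3 has made at the transition state.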